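`c1ccc([N+:9](=[CH2:3])[O-:7])cc1.FC(F)(F)[C:1]#[C:6]C(F)(F)F`

A phenyl ring sits on N9 of `c1ccc([N+:9](=[CH2:3])[O-:7])cc1`, whose two other neighbours are O7 and the methylene carbon C3, and a trifluoromethyl group sits on each of the alkyne carbons C1 and C6 of `FC(F)(F)[C:1]#[C:6]C(F)(F)F`. The two molecules combine as `c1ccc([N+:9](=[CH2:3])[O-:7])cc1.FC(F)(F)[C:1]#[C:6]C(F)(F)F>>FC(F)(F)[C:1]1=[C:6](C(F)(F)F)[O:7][N:9](c2ccccc2)[CH2:3]1`. The step drawn here, read from left to right, is a 1,3-dipolar cycloaddition of a nitrone to an alkyne.

In the nitrone, N9 carries a formal positive charge and O7, bonded to N9 alone, carries a formal negative charge. C3 is double-bonded to N9 and bears two hydrogen atoms. The chain C3, N9, O7 thus has a methylene carbon at one end and an oxygen at the other, with the phenyl-bearing nitrogen in the middle. In the alkyne, C1 and C6 are joined by a triple bond, and each carries one trifluoromethyl group and no hydrogen, so the molecule reads the same from either end. Two bonds form: C3-C1 joins the methylene carbon to one alkyne carbon, and O7-C6 joins the oxygen to the other. C3-N9 drops to a single bond, and C1-C6 drops to a double bond. N9-O7 is drawn as a single bond on both sides of the arrow. At the saddle point the reacting atoms form a ring of five atoms.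

The product `FC(F)(F)[C:1]1=[C:6](C(F)(F)F)[O:7][N:9](c2ccccc2)[CH2:3]1` holds a new ring of five atoms, in the sequence C1, C6, O7, N9, C3, and carries no formal charges. C3 is now a methylene group between N9 and C1, and C6 bears O7 beside its trifluoromethyl group. Electronic energies in the gas phase, barriers from the complex of the two partners; both levels on geometries from B3LYP-D3(BJ)/def2-SVP. The two molecules first bind to a complex that lies 7.3 kcal/mol below them at M06-2X/def2-TZVP; from the separated molecules the saddle point stands at 0.2 kcal/mol: the barriers here count from the complex, where the climb starts. This step's barrier is 7.5 kcal/mol at M06-2X/def2-TZVP and 6.5 kcal/mol at ωB97M-V/def2-TZVP: it moves by -1.0 kcal/mol. Its class, 230 steps computed alike, has a median of -1.2 kcal/mol for that change, with eight of ten from -1.7 kcal/mol to -0.7 kcal/mol: this step lies inside that span. A next step of this class computed alike: its barrier at M06-2X/def2-TZVP plus the class's median, give or take 0.5 kcal/mol, is what to expect at ωB97M-V/def2-TZVP: it held in eight of ten or more of these steps. For this step the sum is 6.3 kcal/mol and the barrier at ωB97M-V/def2-TZVP 6.5 kcal/mol: 0.2 kcal/mol apart, within the allowance; with nothing added the two barriers lie 1.0 kcal/mol apart; this step is one of the 230 steps counted.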